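Three bonds are at stake in `CC(C)C(C)(C)[C:2]#[CH:7].C[S:4][OH:9]>>CC(C)C(C)(C)/[CH:2]=[CH:7]/[S@@:4](C)=[O:9]`: C2-H9 and C7-S4 have to form, and O9-H9 has to break.

Take the two partners one at a time. In `[CH:7]#[C:2]C(C)(C)C(C)C` the triple bond C2-C7 stands at the end of the chain: C7 is the terminal carbon and carries one hydrogen of its own, while C2 is joined to a quaternary carbon that bears two methyl groups and an isopropyl group. In `C[S:4][OH:9]` the sulfur S4 carries a methyl group and the oxygen O9, and O9 carries the hydrogen H9.

Reading across to `CC(C)C(C)(C)/[CH:2]=[CH:7]/[S@@:4](C)=[O:9]`, the former H9 sits on C2, S4 is bonded to C7, and O9 stays on S4, drawn with a double bond to it. C2-C7 is drawn triple on the left and double on the right. C2 and C7 each carry one hydrogen there, and the one on C2 is H9. The atoms in play are H9, O9, S4, C7 and C2. The step drawn here, read from left to right, is a syn addition of a sulfenic acid to an alkyne over five centres, giving the vinyl sulfoxide.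

The three bonds can now be followed along the path. What follows is electronic energy at B3LYP-D3(BJ)/def2-SVP in the gas phase wherever nothing else is named, with each barrier counted from the complex of the two partners. The charges are IAO charges and the bond orders are of Wiberg's kind, in the IAO basis.

The atoms to watch are H9, with its bonds to O9 and C2, and S4, with its bond to C7. 26% into the stretch of the path in which the bonds change, the electronic energy at B3LYP-D3(BJ)/def2-SVP in the gas phase stands at 15.0 kcal/mol above the complex of the two partners; C2-H9 is 1.77 Å long (bond order 0.12), C7-S4 is 2.57 Å long (0.16), O9-H9 is 1.01 Å long (0.74).

Where does the transition state lie? The transition state comes at 46% of the stretch of the path in which the bonds change.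

How far have the three bonds come there? Early or late is judged here by the bond orders: on average the three forming and breaking bonds have come 42% of their way at the transition state (early under 40%, late over 60%), which makes it central; the place on the way, in per cent of the stretch, is a second measure.

How high does the transition state stand? The calculation gives a barrier above the complex of the two partners, in electronic energy at B3LYP-D3(BJ)/def2-SVP in the gas phase that comes to 20.1 kcal/mol. Beside it stands a barrier above the complex of the two partners, in electronic energy at ωB97M-V/def2-TZVP//B3LYP-D3(BJ)/def2-SVP in the gas phase that comes to 22.8 kcal/mol.

Now H9 itself, the one atom that leaves O9 and arrives at C2. Do O9-H9 and C2-H9 change together or one after the other? Along the path O9-H9 and C2-H9 change together. Along the path the bonds change in one stage.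

Which of O9-H9 and C2-H9 is further along at the transition state? O9-H9 and C2-H9 are about equally far along at the transition state.

That leaves S4 and C7. By what share of the stretch has C7-S4 made half of its change? C7-S4 has made half of its change by 47% of the stretch of the path in which the bonds change.

Then look again at O9-H9, with C2-H9 and C7-S4 beside it. 75% into the stretch of the path in which the bonds change, the electronic energy at B3LYP-D3(BJ)/def2-SVP in the gas phase stands at 3.2 kcal/mol above the complex of the two partners; C2-H9 is 1.11 Å long (bond order 0.81), C7-S4 is 2.04 Å long (0.74), O9-H9 is 1.72 Å long (0.10). From the point at 75% of that stretch the energy has 15.1 kcal/mol yet to fall to the minimum at the product end of the path. The calculation finds a reaction energy between the minima at the two ends of the path, in electronic energy at B3LYP-D3(BJ)/def2-SVP in the gas phase that comes to -11.9 kcal/mol. Oxidised sulfur needs a larger basis than def2-SVP. This step's reaction energy is better taken from ωB97M-V/def2-TZVP, which on the same geometries gives -19.5 kcal/mol.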